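What separates the barriers that two kinds of calculation give on one set of geometries for the step `C=[C:8](/[C:2](C)=[CH:4]\C)[N:6](C)N>>C=[C:8]1[C-:2](C)[C@@H:4](C)[N@@+:6]1(C)N`, where does this step stand in its class, and what is to be allowed for on a next step of that class? What changes in this step is this: a carbon-nitrogen bond forms and a carbon-carbon double bond becomes a single bond; the class of this step holds steps that start from one molecule, taken from a public data set and computed anew, that share one pattern of such changes with it. For the class it counts which bonds change and which of them share an atom, nothing else in the molecule; no member has more than 10 non-hydrogen atoms. As drawn, C8 carries a terminal methylene group through a double bond, and it is also bonded to N6 and C2. N6 is a neutral nitrogen that bears a methyl group and an amino group besides C8. C2 bears a methyl group and is doubly bonded to C4, and C4 bears one hydrogen and a methyl group. The reactant is an open-chain diene: the methylene carbon, C8, C2 and C4 make up its four-carbon run, with N6 on the inner carbon C8, and it has no ring and no formal charge. In the step, N6 attacks C4 at the end of the double bond: the new bond N6-C4 forms, and C2-C4 drops to a single bond. New in the product is a four-membered ring of N6, C4, C2 and C8, with a pair of formal charges. N6 now carries the positive charge and has four bonds, C2 carries the negative charge, and C4 is a saturated stereocentre bearing hydrogen and methyl; N6 is drawn as a stereocentre too. Counted from the minimum at the reactant end of the path: electronic energies, gas phase, geometries from B3LYP-D3(BJ)/def2-SVP throughout. From B3LYP/def2-SVP to B3LYP-D3(BJ)/def2-SVP this step's barrier goes from 61.3 kcal/mol to 60.9 kcal/mol: by -0.4 kcal/mol. That move has a median of -0.4 kcal/mol in its class (96 steps computed alike) and runs from -1.3 kcal/mol to +0.4 kcal/mol in eight of ten: this step lies inside that span. A small median move, -0.4 kcal/mol: the allowance is what to mind; what carries over to a next step computed alike is the barrier at B3LYP/def2-SVP plus the class's median, with an allowance of 0.9 kcal/mol, as an estimate of the barrier at B3LYP-D3(BJ)/def2-SVP: eight of ten or more of the counted steps lay inside. Taken as it is, this step's barrier at B3LYP/def2-SVP misses the one at B3LYP-D3(BJ)/def2-SVP by 0.4 kcal/mol; adding the median gives 60.9 kcal/mol and leaves 0.0 kcal/mol: within the allowance. This step is one of the 96 steps counted.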